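`COC(=O)[N-:9]/[N+:5](C)=[N:3]/C.N#CC[C:7]#[CH:8]>>COC(=O)[N:9]1[N:5](C)[N:3](C)[C:7](CC#N)=[CH:8]1`

`COC(=O)[N-:9]/[N+:5](C)=[N:3]/C.FC(F)(F)[C:7]#[CH:8]>>COC(=O)[N:9]1[N:5](C)[N:3](C)[C:7](C(F)(F)F)=[CH:8]1`

The two reactions drawn here belong to one class: read from left to right, each is a 1,3-dipolar cycloaddition of an azimine to an alkyne.

The group on C7 is the single change: the cyanomethyl member has a cyanomethyl group there, a methylene carbon that carries a cyano group, and the trifluoromethyl member has a trifluoromethyl group, a carbon that carries three fluorine atoms. The azimine is the same molecule in both reactions, an open chain of three nitrogens. N3 carries a methyl group and is double-bonded to N5. N5 carries a methyl group and the formal positive charge. N9 carries a methoxycarbonyl group and the formal negative charge. The partner in each reaction is a terminal alkyne, with the varied group on C7 and a hydrogen on C8. Two bonds form: N3-C7 and N9-C8. As drawn, no bond breaks. N3-N5 drops to a single bond, and the C7-C8 triple bond drops to a double bond. The varied group sits directly on C7, an atom that gains a bond; in the cyanomethyl member the methylene carbon is the atom attached to C7, with the cyano group one atom beyond it. Each product is a neutral five-membered ring of N9, N5, N3, C7 and C8, with a double bond between C7 and C8 and the varied group on C7.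

Every barrier below is an electronic energy in the gas phase; two barriers that lie 1.0 kcal/mol or less apart count as too close to call; no structure is optimised anew for either level: the geometries are those of B3LYP-D3(BJ)/def2-SVP; for either member a barrier is the height above the separated molecules.

At M06-2X/def2-TZVP the calculation gives 11.5 kcal/mol for the cyanomethyl member and 6.7 kcal/mol for the trifluoromethyl member: the trifluoromethyl member has the lower one, by 4.8 kcal/mol.

At ωB97M-V/def2-TZVP the barrier is 11.0 kcal/mol for the cyanomethyl member and 6.0 kcal/mol for the trifluoromethyl member; between the two lies a gap of 5.0 kcal/mol, the trifluoromethyl member being the lower.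

Between M06-2X/def2-TZVP and ωB97M-V/def2-TZVP the two barriers move by -0.5 kcal/mol (the cyanomethyl member) and -0.7 kcal/mol (the trifluoromethyl member): the gap (the trifluoromethyl member's barrier less the cyanomethyl member's) goes from -4.8 kcal/mol to -5.0 kcal/mol and so moves by 0.2 kcal/mol.

Over 570 counted pairs, made of 377 reactions of this class, 1.0 kcal/mol is the median size of a barrier's move and 0.4 kcal/mol that of a gap's; eight of ten gaps move by 0.8 kcal/mol or less; where the gap is called at M06-2X/def2-TZVP, in 402 pairs, the order holds at ωB97M-V/def2-TZVP in 358, turns in none and is too close to call in 44; this pair is one of those counted.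

As for a further pair of this class, what the gap is at M06-2X/def2-TZVP serves as the estimate at ωB97M-V/def2-TZVP, and 0.8 kcal/mol is what eight of ten keep within; a single barrier is another matter: its median move, 1.0 kcal/mol, is at least twice the gap's, 0.4 kcal/mol; these numbers are on the change of level alone, not on how true either level is.

Here the gap moves by 0.2 kcal/mol and so lies within the 0.8 kcal/mol that eight of ten keep; and the order stands: the lower barrier is the trifluoromethyl member's at M06-2X/def2-TZVP and at ωB97M-V/def2-TZVP.

How often such an estimate holds was counted on some computed cases of the class; for further cases it may hold less often.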